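How high is the barrier for `C[C:2]1=[C:5](c2ccc(Br)cc2)[CH2:6][S:7](=O)(=O)[CH2:1]1` going to `[CH2:1]=[C:2](C)[C:5](=[CH2:6])c1ccc(Br)cc1` and `O=[S:7]=O`, how long are C6-S7 and C1-S7 at the transition state, and where along the path does that transition state stand?

The forecaster thought that the sulfur would leave with its two oxygens in a single motion. As drawn, from left to right, this step is a cheletropic loss of sulfur dioxide from a 3-sulfolene to a diene.

The ring of the reactant has five atoms: S7, C1, C2, C5 and C6. S7 carries two oxygens, C2 carries a methyl group and C5 carries a bromophenyl group. C2 and C5 share the drawn ring double bond, and C1 and C6 are the two methylene carbons bonded to sulfur. Both C1-S7 and C6-S7 break in this step. C6-C5 rises to a double bond, C2-C1 rises to a double bond, and C5-C2 drops to a single bond. The four ring carbons stay joined as the chain C1, C2, C5, C6 of the diene.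

From these structures both carbon-sulfur bonds should lengthen in the same motion while the four ring carbons should rehybridize into the diene. It pictured the former ring double bond shifting outward into two new terminal double bonds. The forecaster reasoned that bond making and breaking would be coupled through the ring. It concluded that the transition state would be central, with both carbon-sulfur bonds stretched but still partly bonded.

The methyl group on C2 should give mild help to the growing double bond toward C1, and it should slightly weaken C1-S7. The bromophenyl group on C5 was expected to matter more. The forecaster argued that this group would conjugate with the forming C6-C5 double bond, so that the C6 side would gain more stabilization as C6-S7 stretched. The forecaster inferred that C6-S7 would be somewhat longer than C1-S7 at the transition state, and that both would lie in the stretched range for bonds of this kind. The barrier should be governed mainly by the cost of stretching the two bonds partway before the diene and the sulfur dioxide develop their full stabilization. The forecaster judged that conjugation with the aryl group and the methyl group would ease that cost somewhat.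

Now the computed path. The path runs in one stage, and the saddle point on it has a single imaginary frequency of 294i cm-1. The two bonds to sulfur enter this path with C6-S7 measuring 1.83 Å at the reactant end of the path and C1-S7 measuring 1.83 Å. At the saddle point the optimised structure has C6-S7 measuring 2.17 Å at the transition state. The forecast of 2.46 Å for C6-S7 was 0.29 Å too long. The same structure has C1-S7 measuring 2.44 Å. The forecast of 2.36 Å for C1-S7 was 0.08 Å too short, which counts as a hit. Set side by side, C6-S7 at the transition state, 2.17 Å, is shorter than C1-S7, 2.44 Å. The forecast that C6-S7 would be the longer of the two does not hold.

For the electronic description of the saddle point, charges are IAO charges and bond orders are Wiberg bond orders in the IAO basis, at B3LYP-D3(BJ)/def2-SVP. The two bonds to sulfur show a C6-S7 bond order of 0.43 at the transition state and a C1-S7 bond order of 0.29. In the carbon frame the same structure has a C6-C5 bond order of 1.31, a C2-C1 bond order of 1.42 and a C5-C2 bond order of 1.40. The sulfur atom goes from 1.92 e on S7 at the reactant end of the path to 1.52 e on S7 at the transition state. The methylene carbon C6 carries -0.44 e on C6 at the reactant end of the path and then -0.35 e on C6 at the transition state. Its counterpart C1 carries -0.45 e on C1 at the reactant end of the path and then -0.31 e on C1 at the transition state.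

Where along the path does the saddle point stand? Across the saddle point, C6-S7 makes up 52% of the stretching of the two breaking bonds in the imaginary mode, and C1-S7 makes up 48% of the stretching of the two breaking bonds in the imaginary mode. In terms of bonding, C6-S7 stands at 47% of its change in bond order at the transition state, and C1-S7 stands at 61% of its change in bond order. The two breaking bonds have made 54% of their change in bond order on average. The blind forecast that the transition state would be central holds: the saddle point is central.

The energy of the step remains. Energies are given in electronic energy at ωB97M-V/def2-TZVP//B3LYP-D3(BJ)/def2-SVP in the gas phase, unless something else is named, and a barrier is counted from the reactant at its lowest located minimum. Between the two sides the calculation has a reaction energy of 19.1 kcal/mol in electronic energy between the separate, relaxed molecules of the two sides at ωB97M-V/def2-TZVP//B3LYP-D3(BJ)/def2-SVP in the gas phase. The climb itself comes out as a barrier of 35.0 kcal/mol in electronic energy above the reactant at its lowest located minimum at ωB97M-V/def2-TZVP//B3LYP-D3(BJ)/def2-SVP in the gas phase. The blind forecast of 31.0 kcal/mol for the barrier in electronic energy above the reactant at its lowest located minimum at ωB97M-V/def2-TZVP//B3LYP-D3(BJ)/def2-SVP in the gas phase was 4.0 kcal/mol too low.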